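Notes to self on what "the barrier" means for this cycloaddition. Start from the drawn structures. The dipole `FC(F)(F)[C:6]#[N+:1][O-:9]` has a trifluoromethyl group on C6, then N1 with a formal plus charge and O9 with a formal minus charge. The partner `O=C1C=C(Br)C(=O)[CH:8]=[CH:2]1` is a six-membered ring with two carbonyl groups; C8 and C2 each carry one hydrogen and each sit next to one carbonyl carbon, while the bromine stands on the other ring double bond. C6-C8 forms and O9-C2 forms, which gives `O=C1C=C(Br)C(=O)[C@H:8]2[C:6](C(F)(F)F)=[N:1][O:9][C@@H:2]12`, where a five-membered ring is fused to the six-membered one. In the drawing C6-N1 drops to a double bond and C8-C2 drops to a single bond.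

Before any number, the blind reasoning. The forecaster reasoned that both partners are poor in electrons. It reasoned that the filled orbital of the dipole and the low empty orbital of the ring partner should still lie close. The main cost was expected to be the bending of the linear dipole and the pyramidalising of the attacked double bond. For the reaction energy the forecaster argued that two pi bonds are traded for two sigma bonds, so that a large release should result. It thought that lost conjugation in the ring partner would take something away from that release.

Now the convention, said once: energies are given in electronic energy at ωB97M-V/def2-TZVP//B3LYP-D3(BJ)/def2-SVP in the gas phase, unless something else is named, and a barrier is counted from the separated molecules. For the saddle point, a ring of five reacting atoms, the calculation finds a barrier in electronic energy above the separated molecules at ωB97M-V/def2-TZVP//B3LYP-D3(BJ)/def2-SVP in the gas phase that comes to 10.4 kcal/mol. The blind forecast of 13.0 kcal/mol for the barrier in electronic energy above the separated molecules at ωB97M-V/def2-TZVP//B3LYP-D3(BJ)/def2-SVP in the gas phase lies 2.6 kcal/mol over the calculated value. The whole step comes with a -44.9 kcal/mol reaction energy in electronic energy between the separate, relaxed molecules of the two sides at ωB97M-V/def2-TZVP//B3LYP-D3(BJ)/def2-SVP in the gas phase. On the energy of the step, the blind forecast of -37.0 kcal/mol for the reaction energy in electronic energy between the separate, relaxed molecules of the two sides at ωB97M-V/def2-TZVP//B3LYP-D3(BJ)/def2-SVP in the gas phase lies 7.9 kcal/mol over the calculated value.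

Next question: from where is the climb counted? The two partners form a complex on the way in, and starting there I get a barrier in electronic energy above the complex of the two partners at ωB97M-V/def2-TZVP//B3LYP-D3(BJ)/def2-SVP in the gas phase that comes to 15.5 kcal/mol. At the level of the geometry itself, counted from the complex of the two partners the barrier in electronic energy at B3LYP-D3(BJ)/def2-SVP in the gas phase is 7.0 kcal/mol higher than counted from the separated molecules. The depth of the complex is no sharp number here: in a double-zeta basis close partners borrow each other's basis functions, and that lowers both the complex and the transition state by a few kcal/mol against the separated molecules.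

Then the level of theory on fixed geometries: with the saddle point and the minima on both sides kept as optimised at B3LYP-D3(BJ)/def2-SVP, the barrier in electronic energy above the separated molecules in the gas phase comes to 5.5 kcal/mol at B3LYP-D3(BJ)/def2-SVP, 3.9 kcal/mol at B3LYP-D3(BJ)/6-31G(d), 9.1 kcal/mol at ωB97X-D/def2-SVP, 13.1 kcal/mol at ωB97X-D/def2-TZVP and 10.4 kcal/mol at ωB97M-V/def2-TZVP. As shifts, for my own bookkeeping: in electronic energy in the gas phase, the change from B3LYP-D3(BJ)/def2-SVP to B3LYP-D3(BJ)/6-31G(d)//B3LYP-D3(BJ)/def2-SVP lowers the barrier, counted from the separated molecules, by 1.6 kcal/mol. With the other functional, in electronic energy in the gas phase, the change from B3LYP-D3(BJ)/def2-SVP to ωB97X-D/def2-SVP//B3LYP-D3(BJ)/def2-SVP raises the barrier, counted from the separated molecules, by 3.7 kcal/mol. With the triple-zeta basis, in electronic energy in the gas phase, the change from B3LYP-D3(BJ)/def2-SVP to ωB97X-D/def2-TZVP//B3LYP-D3(BJ)/def2-SVP raises the barrier, counted from the separated molecules, by 7.6 kcal/mol.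

The medium comes at the end of these notes. For acetonitrile, going from the gas phase to a conductor-like polarizable continuum model of acetonitrile at B3LYP-D3(BJ)/def2-SVP, in electronic energy, moves the barrier, counted from the separated molecules, by 0.3 kcal/mol, which counts as about the same, and going from the gas phase to the SMD (solvation model based on density) continuum model of acetonitrile at B3LYP-D3(BJ)/def2-SVP, in electronic energy, moves the barrier, counted from the separated molecules, by 0.5 kcal/mol, which counts as about the same. For toluene, going from the gas phase to a conductor-like polarizable continuum model of toluene at B3LYP-D3(BJ)/def2-SVP, in electronic energy, moves the barrier, counted from the separated molecules, by 0.2 kcal/mol, which counts as about the same. The second toluene model: going from the gas phase to the SMD (solvation model based on density) continuum model of toluene at B3LYP-D3(BJ)/def2-SVP, in electronic energy, raises the barrier, counted from the separated molecules, by 1.4 kcal/mol.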